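`C[C:2]1(C)[C:6](=O)[O:9][C@@H:3]1CC#N`

The bonds to be made and broken are those among C2, C3, C6 and O9 in `C[C:2]1(C)[C:6](=O)[O:9][C@@H:3]1CC#N>>C[C:2](C)=[CH:3]CC#N.O=[C:6]=[O:9]`. As drawn, from left to right, this step is a loss of carbon dioxide from a beta-lactone ([2+2] cycloreversion to an alkene). The reactant holds a four-membered ring of three carbons and one oxygen, with the ring path C2, C6, O9, C3 and back to C2. C6 is a carbonyl carbon: it carries a double bond to an unlabelled oxygen outside the ring and single bonds to C2 and O9. C2 is a quaternary carbon, bearing two methyl groups besides its ring bonds to C6 and C3. C3 bears one hydrogen and a cyanomethyl side chain, a methylene group that links the ring to the cyano group, besides its ring bonds to C2 and O9; it is the one stereocentre of the molecule. O9 bears no substituent and is bonded to C6 and C3 alone. Two ring bonds break: C2-C6, between two carbons, and C3-O9, between carbon and oxygen. These two bonds share no atom, so the ring opens into two fragments. No pair of atoms that is unbonded in the reactant becomes bonded in the products. The cyano group and the methylene group that carries it take no part in the bond changes. The other two ring bonds stay: C2-C3 rises to a double bond in `C[C:2](C)=[CH:3]CC#N`, where C2 bears two methyl groups and C3 one hydrogen and the side chain, and the stereocentre at C3 is gone; O9-C6 rises to a double bond in `O=[C:6]=[O:9]`, where C6 keeps its double bond to the outside oxygen.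

Counted from the reactant at its lowest located minimum: electronic energies, gas phase, geometries from B3LYP-D3(BJ)/def2-SVP throughout. At B3LYP-D3(BJ)/def2-SVP this step's barrier is 40.6 kcal/mol, at B3LYP-D3(BJ)/def2-TZVP 38.1 kcal/mol: a move by -2.5 kcal/mol. Among the 166 steps of its class computed alike the median move is -3.1 kcal/mol; between -3.9 kcal/mol and -2.3 kcal/mol lie eight of ten: this step lies inside that span. For a next step of this class computed alike: add the class's median to the barrier at B3LYP-D3(BJ)/def2-SVP and allow for 0.8 kcal/mol: so near the sum came to the barrier at B3LYP-D3(BJ)/def2-TZVP in eight of ten or more of these steps. For this step the sum is 37.5 kcal/mol and the barrier at B3LYP-D3(BJ)/def2-TZVP 38.1 kcal/mol: 0.6 kcal/mol apart, within the allowance.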